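In the nitrile oxide `CC[C:4]#[N+:7][O-:3]` an ethyl group sits on C4, C4 is bonded to N7, and N7 is bonded to O3, which carries the formal negative charge while N7 carries the formal positive one. The alkyne `COC[C:8]#[CH:6]` has two different ends: C8 bears a methoxymethyl group and C6 bears one hydrogen. C4 and O3 are the two atoms of the nitrile oxide that take up new bonds, and each of them can bond to either alkyne carbon. Two orientations result, and each one makes two new bonds and closes a five-membered ring. The substituted carbon at carbon path joins C4 to the substituted alkyne carbon: `CC[C:4]#[N+:7][O-:3].COC[C:8]#[CH:6]>>CC[c:4]1[n:7][o:3][cH:6][c:8]1COC`. Here C4-C8 and O3-C6 form, and the product `CC[c:4]1[n:7][o:3][cH:6][c:8]1COC` carries its ethyl and methoxymethyl groups on neighbouring ring carbons, with C6 bonded to O3. The substituted carbon at oxygen path pairs the atoms the other way: `CC[C:4]#[N+:7][O-:3].COC[C:8]#[CH:6]>>CC[c:4]1[n:7][o:3][c:8](COC)[cH:6]1`. Here C4-C6 and O3-C8 form, and the product `CC[c:4]1[cH:6][c:8](COC)[o:3][n:7]1` has the methoxymethyl group on C8, bonded to the ring oxygen, with C6 between the two substituted ring carbons. Three questions stand open. How far have the new bonds come at each transition state? How high does each transition state lie over the separated molecules? And what sets the two transition states apart? The new bonds come up for inspection now, and by bond order is meant the Wiberg bond order in the IAO basis, by charge the IAO charge, at B3LYP-D3(BJ)/def2-SVP. On the substituted carbon at carbon path the reacting atoms form a ring of five atoms at the transition state. In the calculation, C4-C8 has made 22% of its change in bond order at the transition state of the substituted carbon at carbon path, and O3-C6 has made 19% of its change in bond order. At the transition state of the substituted carbon at carbon path, C4-C8 and O3-C6 are about equally far along. The substituted carbon at oxygen path likewise passes through a ring of five reacting atoms. There, C4-C6 has made 22% of its change in bond order at the transition state of the substituted carbon at oxygen path, and O3-C8 has made 15% of its change in bond order. Where do these saddle points lie along the way? The transition state is early in both paths. Now the heights. The level is ωB97M-V/def2-TZVP//B3LYP-D3(BJ)/def2-SVP in the gas phase, the energies are given in electronic energy and a barrier is counted from the separated molecules, unless something else is named. The barrier in electronic energy above the separated molecules at ωB97M-V/def2-TZVP//B3LYP-D3(BJ)/def2-SVP in the gas phase on the substituted carbon at carbon path, 13.7 kcal/mol, and that on the substituted carbon at oxygen path, 12.9 kcal/mol, are about the same. Set side by side, the barrier in electronic energy above the separated molecules at ωB97M-V/def2-TZVP//B3LYP-D3(BJ)/def2-SVP in the gas phase of the substituted carbon at oxygen path and that of the substituted carbon at carbon path lie 0.8 kcal/mol apart, which counts as about the same. For the verdict, the substituted carbon at oxygen path and the substituted carbon at carbon path lie too close to name a winner. What of the reacting atoms of the nitrile oxide? The two paths are about the same in the charge on C4 and the charge on O3, all at the transition state. The partners of those atoms are C8 and C6, and these two exchange roles between the paths. The calculation shows C8 with a charge of -0.10 e at the transition state of the substituted carbon at carbon path and C6 with a charge of -0.17 e. The rival saddle point has C6 with a charge of -0.26 e at the transition state of the substituted carbon at oxygen path and C8 with a charge of -0.01 e. Beyond the transition states lie the two isomeric rings. The reaction energy in electronic energy between the separate, relaxed molecules of the two sides at ωB97M-V/def2-TZVP//B3LYP-D3(BJ)/def2-SVP in the gas phase on the substituted carbon at carbon path, -84.5 kcal/mol, and that on the substituted carbon at oxygen path, -85.4 kcal/mol, are about the same. A second pair of barriers comes with the geometries themselves: the barrier in electronic energy above the separated molecules at B3LYP-D3(BJ)/def2-SVP in the gas phase on the substituted carbon at carbon path, 8.4 kcal/mol, and that on the substituted carbon at oxygen path, 8.7 kcal/mol, are about the same.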